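I start with what the forecaster could see. It saw the two drawn molecules, the product, and the bonds that change. It saw no energy, no length, no charge from any calculation. I put myself in the same seat and look at the structures.

Partner A is `[H]/[O+]=[C:5](/C)[NH:1]/[CH:8]=C(/[O-])O`, which bears N1, C5 and C8, and partner B is `[CH4:4]`, which bears H4 and C4. In partner A a protonated carbonyl carbon, C5, is bonded to N1, and N1 is bonded to C8. C5 also carries a methyl group and the oxygen with the formal positive charge. C8 is doubly bonded to a carbon that carries a hydroxyl group and an oxygen with the formal negative charge. Partner B is four hydrogens on one carbon, nothing else.

Now the bookkeeping. C4-H4 breaks. C8-H4 forms. C5-C4 forms. The formal charges are gone in the product `C[C:5]([CH3:4])(O)[NH:1][CH2:8]C(=O)O`, which has a carboxylic acid group next to C8.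

Next, the forecaster's reasoning. The forecaster pictured the methane bond adding across the array of C5, N1 and C8 in a single event. It reasoned that the bond in methane is strong and unpolarised, with no lone pair or pi system that could stabilise it while it breaks. It thought that C8 would be a mediocre base. The forecaster argued that partner A draws stability from its conjugation and its charge separation, and that this would be lost on the way, but it was mistaken about the charge separation, which in itself costs energy. It expected charge to develop on the methane carbon with no substituent to support it. The forecaster concluded that the barrier should be very high.

On geometry, the forecaster expected the hydrogen to be clearly on the move at the saddle point, with its old bond stretched. It expected the new carbon-carbon contact to be still long, since it thought that such bond formation would trail hydrogen motion. On position, the forecaster weighed a strong energy release against a large reorganisation, and it judged that the saddle point should be central.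

Now I turn to the calculation, geometry before energy. The hydrogen's old bond starts from a C4-H4 distance of 1.10 Å at the reactant end of the path. The optimised saddle point has a C4-H4 distance of 1.50 Å at the transition state. For this stretch, the forecast of 1.35 Å for C4-H4 came out 0.15 Å too short, which counts as a hit. The hydrogen's new contact is a C8-H4 distance of 1.35 Å.

Then the carbon-carbon contact. I find a C5-C4 distance of 2.35 Å, against a C5-C4 distance of 1.54 Å at the product end of the path. The blind forecast of 2.20 Å for C5-C4 at the transition state came out 0.15 Å too short, which counts as a hit.

What moves in the reactive mode? The saddle point has a single imaginary frequency of 1338i cm-1. Within that mode, C4-H4 makes up 54% of the stretching of the three forming and breaking bonds in the imaginary mode, and C8-H4 makes up 45% of the stretching of the three forming and breaking bonds in the imaginary mode. Also, C5-C4 makes up 1% of the stretching of the three forming and breaking bonds in the imaginary mode.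

How high is the climb? A convention comes in here: the level is ωB97M-V/def2-TZVP//B3LYP-D3(BJ)/def2-SVP in the gas phase and the energies are given in electronic energy, unless something else is named; a barrier is counted from the complex of the two partners. The calculation gives a barrier in electronic energy above the complex of the two partners at ωB97M-V/def2-TZVP//B3LYP-D3(BJ)/def2-SVP in the gas phase that comes to 45.5 kcal/mol. Set against that figure, the blind forecast of 60.0 kcal/mol for the barrier in electronic energy above the complex of the two partners at ωB97M-V/def2-TZVP//B3LYP-D3(BJ)/def2-SVP in the gas phase came out 14.5 kcal/mol too high. The far side of the path lies at a -27.6 kcal/mol reaction energy in electronic energy between the minima at the two ends of the path at ωB97M-V/def2-TZVP//B3LYP-D3(BJ)/def2-SVP in the gas phase.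

One question remains: where does the saddle point sit between the two ends? I need bond orders, and a definition: by bond order is meant the Wiberg bond order in the IAO basis, by charge the IAO charge, at B3LYP-D3(BJ)/def2-SVP. For the hydrogen's two bonds, C4-H4 has covered 58% of the way to its product bond order at the transition state, and C8-H4 has covered 56% of the way to its product bond order. For the carbon-carbon bond, C5-C4 has covered 34% of the way to its product bond order. Over all three, on average the three forming and breaking bonds stand at 49% of their change in bond order. As to position, the blind forecast that the transition state would be central holds: the transition state is central.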